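Start with the groups on the reacting atoms in this reaction: `CC(=O)[C:9]#[N+:5][O-:1].C[C:3](C)=[CH:7]C=O>>CC(=O)[C:9]1=[N:5][O:1][C:3](C)(C)[C@H:7]1C=O`. In the left partner, C9 carries an acetyl group and is triply bonded to N5, and N5 carries O1. As drawn, N5 bears a positive formal charge and O1 a negative one. In the right partner, C3 and C7 are joined by a double bond. C3 carries two methyl groups and no hydrogen, while C7 carries one hydrogen and a formyl group.

What is new on the right of the arrow? Go through the connections atom by atom. C9 is now bonded to C7, and O1 is now bonded to C3, so two bonds form. The left partner brings three ring atoms and the right partner brings two, which gives a five-membered ring in the product. The triple bond C9-N5 drops to a double bond, and C7-C3 drops to a single bond. N5-O1 is drawn single on both sides.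

Which end of the double bond goes where? O1 ends up on the carbon with the two methyl groups, and C9 ends up on the carbon with the formyl group. So in the product you read the acetyl group on C9, the formyl group on the neighbouring C7, and both methyl groups on C3, next to the ring oxygen. C7 keeps its hydrogen and is drawn as a stereocentre. The formal charges are gone, and both carbonyl groups stand unchanged.

What lies between the two sides? This is one step, and at its saddle point the reacting atoms form a ring of five atoms: C9, N5, O1, C3 and C7. How high is that saddle point?

No structure was relaxed in a solvent: each number there rests on single points at the gas-phase geometries and is set against the gas phase; energies are electronic, at B3LYP-D3(BJ)/def2-SVP, the barrier counted from the complex of the two partners; 0.5 kcal/mol or less counts as about the same. The calculation finds a barrier of 16.0 kcal/mol in the gas phase. With the conductor-like model, acetonitrile lowers the barrier by 0.6 kcal/mol; toluene lowers it by 0.3 kcal/mol: the second counts as about the same as in the gas phase. With SMD, acetonitrile lowers the barrier by 0.6 kcal/mol; toluene raises it by 0.1 kcal/mol: the second counts as about the same as in the gas phase. The conductor-like model and SMD lie within 0.5 kcal/mol of each other in the barrier, for each solvent. The charges are IAO charges. The labelled atoms are C9, N5 and O1 of the left partner and C3 and C7 of the right partner; at them C9-C7 and O1-C3 form, C9-N5 drops to a double bond, and C7-C3 drops to a single bond. The labelled atoms bear 0.18 e less charge, whatever its sign, at the transition state than at the reactant end of the path. Of every 100 steps computed alike whose labelled atoms bear over 0.10 e less charge, signs aside, at the transition state, acetonitrile in the conductor-like model lowers the barrier in 31, leaves it about the same in 37 and raises it in 32: this step is one of the 31 with the lower barrier; in SMD acetonitrile lowers this step's barrier.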